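`[O:1]=[CH2:8].NO[CH2:5][NH2:4]`

C5 sits between an amino nitrogen, N4, and an oxygen that carries a second amino group, and its partner is formaldehyde, with O1 double-bonded to C8: `[O:1]=[CH2:8].NO[CH2:5][NH2:4]>>[OH:1][CH3:8].[H]/[N:4]=[CH:5]/ON`. Sorted by what happens to the bonds, this step stands with steps that start from two molecules, from a public data set, recomputed alike, in which likewise a carbon-hydrogen bond forms, a hydrogen-oxygen bond forms, a carbon-hydrogen bond breaks, a hydrogen-nitrogen bond breaks, a carbon-nitrogen single bond becomes a double bond and a carbon-oxygen double bond becomes a single bond. The class takes in which changing bonds share an atom and leaves out all else in a structure; in size the members go up to 9 non-hydrogen atoms. C5 is a methylene carbon, and H5 is one of its two hydrogens. N4 bears two hydrogens as well, H4 among them. C8 bears two hydrogens and O1 bears none. Two hydrogens cross from the amine to formaldehyde. H5 comes off C5 and lands on C8: H5-C5 breaks and C8-H5 forms. H4 comes off N4 and lands on O1: H4-N4 breaks and O1-H4 forms. In the same step C5-N4 rises to a double bond and C8-O1 drops to a single bond. At the saddle point the reacting atoms form a ring of six atoms: C8, H5, C5, N4, H4 and O1. A synthetic chemist reads this as a redox pair: formaldehyde is reduced to methanol, with H5 new on C8 and H4 new on O1, and the amine end is oxidised to an imine, whose C5 now bears one hydrogen beside its oxygen and whose N4 bears one hydrogen. Electronic energies in the gas phase, barriers from the separated molecules; both levels on geometries from B3LYP-D3(BJ)/def2-SVP. Between B3LYP/def2-SVP and B3LYP-D3(BJ)/def2-SVP this step's barrier moves by -3.3 kcal/mol: from 27.0 kcal/mol to 23.7 kcal/mol. Over 47 steps of the class, computed alike, that change has a median of -4.5 kcal/mol; its middle eight tenths run from -6.1 kcal/mol to -3.6 kcal/mol: this step lies over the upper end of that span. For a next step computed alike expect the barrier at B3LYP-D3(BJ)/def2-SVP within 1.6 kcal/mol of its barrier at B3LYP/def2-SVP plus the class's median: it held in eight of ten or more of these steps. With nothing added this step's barriers at B3LYP/def2-SVP and at B3LYP-D3(BJ)/def2-SVP lie 3.3 kcal/mol apart; the class's median added gives a sum of 22.5 kcal/mol, 1.2 kcal/mol away: within the allowance; that allowance is the span's longer side from the median: a step can lie beyond the end nearer the median and within the allowance. This step is one of the 47 steps counted.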